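Student: I have an allyl vinyl ether with a pyridyl group on it; how do I follow its rearrangement bond by bond?

Tutor: Start with what the drawing tells you. The reactant is `c1ccc([C:2]([CH2:1][O:6][CH:7]=[CH2:5])=[CH2:3])nc1`. C2 carries the pyridine ring, attached at the ring carbon next to the nitrogen. C2 also holds a double bond to the methylene C3 and a single bond to the methylene C1. C1 is bonded to the ether oxygen O6, O6 is bonded to C7, and C7 has a double bond to the terminal methylene C5. Walk round from C1 through C2, C3, then across the gap to C5, on to C7 and O6, and you are back at C1.

The product is `c1ccc([C:2](=[CH2:1])[CH2:3][CH2:5][CH:7]=[O:6])nc1`. Compare the two drawings atom by atom. C5-C3 forms. O6-C1 breaks. C7-O6 rises to a double bond, which gives the aldehyde. C1-C2 rises to a double bond as well. C5-C7 drops to a single bond, and C2-C3 drops to a single bond. The pyridyl group stays on C2 throughout, and in the product C2 is still an alkene carbon, now with C1 as its methylene partner. At the transition state the reacting atoms form a ring of six atoms, and its shape is a chair.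

That leaves the questions the drawings cannot settle. How high is the climb? Where along the path does the transition state lie? How far have C5-C3 and O6-C1 come at each place we stop?

Two conventions, and then we walk. On the energies: energies are given in electronic energy at B3LYP-D3(BJ)/def2-SVP in the gas phase, unless something else is named, and a barrier is counted from the minimum at the reactant end of the path. On the bonds: by bond order is meant the Wiberg bond order in the IAO basis.

Our starting stop is near the reactant end, and the things to look at are the gap between the two methylene carbons and the ether bond at C1. In the calculation, 5% into the stretch of the path in which the bonds change, the electronic energy at B3LYP-D3(BJ)/def2-SVP in the gas phase stands at 14.2 kcal/mol above the minimum at the reactant end of the path; C5-C3 is 2.62 Å long (bond order 0.06), O6-C1 is 1.47 Å long (0.88).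

Now look for the top of the path. On its location, the transition state comes at 41% of the stretch of the path in which the bonds change. The computed path has a 25.7 kcal/mol barrier in electronic energy above the minimum at the reactant end of the path at B3LYP-D3(BJ)/def2-SVP in the gas phase. On the same geometries a second level yields a 29.3 kcal/mol barrier in electronic energy above the minimum at the reactant end of the path at ωB97M-V/def2-TZVP//B3LYP-D3(BJ)/def2-SVP in the gas phase.

You also asked about the two bonds themselves. For the ether bond, O6-C1 is half changed at 43% of the stretch of the path in which the bonds change. For the carbon-carbon bond, C5-C3 is half changed at 52% of that stretch. As for the course overall, the path runs in one stage.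

The remaining stop is close to the product end. Look again at the same two distances, and at where the energy stands relative to the starting minimum. There, 96% into the stretch of the path in which the bonds change, the electronic energy at B3LYP-D3(BJ)/def2-SVP in the gas phase stands at 4.8 kcal/mol below the minimum at the reactant end of the path; C5-C3 is 1.62 Å long (bond order 0.92), O6-C1 is 2.34 Å long (0.05).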